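I start with what hangs on the reacting atoms. The drawing to read is `N#Cc1cccc([N:3]=[N+:4]=[N-:6])c1.C[C:9](C(=O)C(F)(F)F)=[CH2:1]>>C[C@@:9]1(C(=O)C(F)(F)F)[N:3](c2cccc(C#N)c2)[N:4]=[N:6][CH2:1]1` In the azide `N#Cc1cccc([N:3]=[N+:4]=[N-:6])c1`, the end nitrogen N3 carries the aryl ring with its cyano group, and N6 is the bare terminal nitrogen. In the alkene `[CH2:1]=[C:9](C)C(=O)C(F)(F)F`, C1 is a plain methylene end, while C9 carries a methyl group and a carbonyl group, and that carbonyl group carries a trifluoromethyl group. The step drawn here, read from left to right, is a 1,3-dipolar cycloaddition of an azide to an alkene. Two bonds form, N3-C9 and N6-C1. The product `C[C@:9]1(C(=O)C(F)(F)F)[CH2:1][N:6]=[N:4][N:3]1c1cccc(C#N)c1` has a ring of five atoms made of N3, N4, N6, C1 and C9. In the calculation, the transition state is s-trans: the non-reacting carbonyl group on C9 has its oxygen on the side of its bond to C9 away from the double bond C9-C1.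

How high is the climb from these two molecules to the saddle point? And which number deserves the name barrier, once one saddle point can be quoted in several kinds of energy?

To read any figure I need its setting, which is the setting, unless another is named: electronic energy, ωB97M-V/def2-TZVP//B3LYP-D3(BJ)/def2-SVP, the gas phase, with a barrier measured from the separated molecules. The saddle point sits at a 16.8 kcal/mol barrier in electronic energy above the separated molecules at ωB97M-V/def2-TZVP//B3LYP-D3(BJ)/def2-SVP in the gas phase.

Even in its lowest state a molecule keeps vibrating, and zero-point energy is the energy of that vibration. With that term included, the calculation has a 17.7 kcal/mol barrier in electronic energy with zero-point energy above the separated molecules at ωB97M-V/def2-TZVP//B3LYP-D3(BJ)/def2-SVP in the gas phase. Going from electronic energy to electronic energy with zero-point energy at B3LYP-D3(BJ)/def2-SVP in the gas phase moves the barrier, counted from the separated molecules, by 0.9 kcal/mol: the two values count as about the same.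

Enthalpy is the next kind, and here the saddle point has a 17.3 kcal/mol barrier in enthalpy above the separated molecules at ωB97M-V/def2-TZVP//B3LYP-D3(BJ)/def2-SVP in the gas phase. Going from electronic energy to enthalpy at B3LYP-D3(BJ)/def2-SVP in the gas phase moves the barrier, counted from the separated molecules, by 0.5 kcal/mol: the two values count as about the same.

Now comes the kind I plan a reaction with. The free-energy figure is a 31.3 kcal/mol barrier in free energy (harmonic, 1 atm) above the separated molecules at ωB97M-V/def2-TZVP//B3LYP-D3(BJ)/def2-SVP in the gas phase. Going from electronic energy to free energy (harmonic, 1 atm) at B3LYP-D3(BJ)/def2-SVP in the gas phase raises the barrier, counted from the separated molecules, by 14.5 kcal/mol.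

How much rests on the treatment of the low modes? With the low modes handled after Grimme, the saddle point has a 32.3 kcal/mol barrier in free energy (low modes after Grimme, 1 atm) above the separated molecules at ωB97M-V/def2-TZVP//B3LYP-D3(BJ)/def2-SVP in the gas phase. Going from electronic energy to free energy (low modes after Grimme, 1 atm) at B3LYP-D3(BJ)/def2-SVP in the gas phase raises the barrier, counted from the separated molecules, by 15.5 kcal/mol.

And the standard state? Moving it gives a 29.4 kcal/mol barrier in free energy (harmonic, 1 M) above the separated molecules at ωB97M-V/def2-TZVP//B3LYP-D3(BJ)/def2-SVP in the gas phase for the harmonic treatment. For the low modes after Grimme, the same move gives a 30.4 kcal/mol barrier in free energy (low modes after Grimme, 1 M) above the separated molecules at ωB97M-V/def2-TZVP//B3LYP-D3(BJ)/def2-SVP in the gas phase.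

Where does the step lead once the ring is closed? The path has a -14.3 kcal/mol reaction energy in electronic energy between the minima at the two ends of the path at B3LYP-D3(BJ)/def2-SVP in the gas phase. It also has a -19.3 kcal/mol reaction energy in electronic energy between the minima at the two ends of the path at ωB97M-V/def2-TZVP//B3LYP-D3(BJ)/def2-SVP in the gas phase.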